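The question is how high the barrier of this step lies, how long the two forming bonds are at the transition state and where that transition state sits along the path.

A forecaster could see the structures, the bonds that change, the level, the medium and what was asked; it could see no number of the calculation. The reaction as drawn is `CO/[CH:7]=[CH:9]/[CH:4]=[CH2:2].N#Cc1cccc([CH:6]=[O:8])c1>>CO[C@H:7]1[CH:9]=[CH:4][CH2:2][C@H:6](c2cccc(C#N)c2)[O:8]1`. The step drawn here, read from left to right, is a hetero-Diels-Alder reaction of a diene with a heterodienophile. Partner A is `[CH2:2]=[CH:4]/[CH:9]=[CH:7]/OC`, which bears C2, C4, C7 and C9, and partner B is `N#Cc1cccc([CH:6]=[O:8])c1`, which bears C6 and O8.

The drawing fixes the connections. In partner A a chain of four carbons runs from the methylene end C2 through C4 and C9 to C7, and C7 carries the methoxy group. C2-C4 and C9-C7 are drawn double, and C4-C9 is drawn single. In partner B the carbonyl group joins C6 to O8, and C6 carries an aryl ring whose cyano group stands meta to it. C2-C6 and C7-O8 are the two bonds that form, and they close a six-membered ring that holds C2, C4, C9, C7, O8 and C6. In the drawn product C4-C9 rises to a double bond, C2-C4 and C9-C7 drop to a single bond, and C6-O8 drops to a single bond. The methoxy group, the aryl ring and the cyano group stay as drawn on both sides. The product is drawn with stereocentres at C6 and C7.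

From these structures the forecaster reasoned that the methoxy group would push electron density toward the remote end C2. The forecaster thought that the meta cyano group would sharpen the electrophilic character of C6. It expected a polarized step in which nucleophilic C2 would attack electrophilic C6. The forecaster pictured substantial partial bonding in C2-C6 at the transition state and only a long contact in C7-O8. The forecaster concluded that the transition state would be early, since the carbon-oxygen bond would be barely begun and the diene would have only partly lost its conjugation. The forecaster argued that the absence of a catalyst and the loss of translational and rotational freedom would both add to the free energy barrier.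

Turning to the calculation, the geometry comes before the energies. The calculated path runs through an exo transition state in which the reacting atoms form a ring of six atoms. The path has a single stage.

The optimised structure has a C2-C6 distance of 2.01 Å at the transition state: the forecast of 2.05 Å for C2-C6 is 0.04 Å longer than the calculated value and counts as a hit. For the carbon-oxygen bond, the same structure has a C7-O8 distance of 2.07 Å, and the forecast of 2.70 Å for C7-O8 is 0.63 Å longer than the calculated value. In the finished ring the calculation has a C2-C6 distance of 1.53 Å at the product end of the path and a C7-O8 distance of 1.41 Å.

How far have the two new bonds come? Here by bond order is meant the Wiberg bond order in the IAO basis, by charge the IAO charge, at B3LYP-D3(BJ)/def2-SVP. The optimised structure carries a bond order of 0.50 for C2-C6 at the transition state and a bond order of 0.29 for C7-O8. And the bonds of the chain? Along partner A stand a bond order of 1.49 for C4-C9, a bond order of 1.36 for C2-C4 and a bond order of 1.32 for C9-C7. The carbonyl group of partner B shows a bond order of 1.40 for C6-O8. C2-C6 has made 51% of its change in bond order, and C7-O8 has made 31% of its change in bond order. On average the two forming bonds stand at 41% of their change in bond order. The blind forecast that the transition state would be early does not hold: the saddle point is central.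

The energies come next. For these, unless something else is named, an energy here is a free energy (low modes after Grimme, 1 atm) at ωB97X-D/def2-SVP on geometries from B3LYP-D3(BJ)/def2-SVP in the gas phase and a barrier is counted from the separated molecules. How do the frontier orbitals of the two partners face each other? The gap from the HOMO of partner B to the LUMO of partner A at B3LYP-D3(BJ)/def2-SVP, 7.1 eV, is larger than the gap from the HOMO of partner A to the LUMO of partner B at B3LYP-D3(BJ)/def2-SVP, 3.2 eV. How far does charge move between them? Partner A has given up 0.32 e of charge at the transition state, and partner B has taken up 0.32 e of charge at the transition state.

The electronic climb can be taken apart into distortion and interaction. The 27.6 kcal/mol of electronic energy to distort partner A, the 14.7 kcal/mol of electronic energy to distort partner B and the electronic interaction energy of -27.3 kcal/mol between them add up to the barrier of 15.0 kcal/mol in electronic energy above the separated molecules at B3LYP-D3(BJ)/def2-SVP in the gas phase. Two continuum media can stand in for the gas phase. At B3LYP-D3(BJ)/def2-SVP, in electronic energy, the SMD (solvation model based on density) continuum model of acetonitrile in place of the gas phase raises the barrier, counted from the separated molecules, by 1.1 kcal/mol. At B3LYP-D3(BJ)/def2-SVP, in electronic energy, the SMD (solvation model based on density) continuum model of toluene in place of the gas phase moves the barrier, counted from the separated molecules, by 0.8 kcal/mol: the two values count as about the same.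

For the step as a whole the calculation has a -13.6 kcal/mol reaction energy in free energy (low modes after Grimme, 1 atm) between the separate, relaxed molecules of the two sides at ωB97X-D/def2-SVP//B3LYP-D3(BJ)/def2-SVP in the gas phase. How high is the climb in free energy? One set of structures, the saddle point and the minima on both sides as optimised at B3LYP-D3(BJ)/def2-SVP, gives a barrier in free energy (low modes after Grimme, 1 atm) above the separated molecules in the gas phase of 30.9 kcal/mol at B3LYP-D3(BJ)/def2-SVP, 34.3 kcal/mol at B3LYP-D3(BJ)/def2-TZVP, 35.5 kcal/mol at M06-2X/def2-TZVP, 36.7 kcal/mol at ωB97X-D/def2-TZVP and 33.6 kcal/mol at ωB97X-D/def2-SVP. The blind forecast of 31.0 kcal/mol for the barrier in free energy (low modes after Grimme, 1 atm) above the separated molecules at ωB97X-D/def2-SVP//B3LYP-D3(BJ)/def2-SVP in the gas phase lies 2.6 kcal/mol under the calculated value.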